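`C[Si:7](C)(C)[CH2:6][C:3](C1CC1)=[O:5]>>C[Si:7](C)(C)[O:5][C:3](C1CC1)=[CH2:6]`

`C[Si:7](C)(C)[CH2:6][C:3](C1OCCO1)=[O:5]>>C[Si:7](C)(C)[O:5][C:3](C1OCCO1)=[CH2:6]`

Taken from left to right as drawn, each of the two reactions is a 1,3-shift of a silyl group from carbon to oxygen.

Both the cyclopropyl member and the 1,3-dioxolan-2-yl member have the same four labelled atoms at their reacting centre: Si7, C6, C3 and O5. The left-hand side of each reaction is a ketone, with C3 as its carbonyl carbon and O5 as its carbonyl oxygen. A trimethylsilyl group is attached through Si7 to the methylene carbon C6, which is bonded to C3. The right-hand side of each reaction is a silyl enol ether with a terminal methylene carbon, C6. In both reactions, the Si7-O5 bond forms and the Si7-C6 bond breaks. C6-C3 rises to a double bond, and C3-O5 drops to a single bond. The one group that is changed is the substituent on C3, an atom whose bonds change, and it is bonded directly to that atom on both sides of each reaction. The cyclopropyl member carries a three-membered carbon ring there, attached through one ring carbon. The 1,3-dioxolan-2-yl member carries a five-membered ring containing two oxygen atoms, attached through the ring carbon between those oxygens.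

The structures of reactants and products were optimised once, at B3LYP-D3(BJ)/def2-SVP, and their harmonic frequencies come from that level too; two reaction energies within 1.0 kcal/mol of each other are too close to call; otherwise the more negative one is named as the lower; the reaction energies compared come from the single level B3LYP-D3(BJ)/def2-SVP, for the gas phase; one definition serves both members: right-hand side less left-hand side, taken between the reactant and the product, each at its lowest located minimum; the conditions behind a free energy are an ideal gas at 1 atm for each molecule, and 298.15 K.

In electronic energy, -5.8 kcal/mol is computed as the reaction energy of the cyclopropyl member, -9.2 kcal/mol as that of the 1,3-dioxolan-2-yl member; the 1,3-dioxolan-2-yl member's reaction energy is the lower of the two, by 3.4 kcal/mol.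

In free energy the reaction energy of the cyclopropyl member is -6.1 kcal/mol and that of the 1,3-dioxolan-2-yl member -9.9 kcal/mol; the difference comes to 3.8 kcal/mol, and the lower value belongs to the 1,3-dioxolan-2-yl member.

Subtracting the cyclopropyl member's reaction energy from the 1,3-dioxolan-2-yl member's gives the energy of a formal exchange: the 1,3-dioxolan-2-yl member's reaction forwards, the cyclopropyl member's backwards.

Between electronic energy and free energy the shifts in reaction energy are -0.3 kcal/mol for the cyclopropyl member, -0.7 kcal/mol for the 1,3-dioxolan-2-yl member; with its sign, the difference is -3.4 kcal/mol before and -3.8 kcal/mol after the change, 0.4 kcal/mol apart.

For 196 counted pairs from 185 reactions of the class, 0.6 kcal/mol is the median size of a difference's change, 0.5 kcal/mol that of a reaction energy's shift; in eight pairs out of ten the change is 1.2 kcal/mol or less; a lower member can be named in electronic energy in 145 pairs: in free energy the same member is lower in 136, the other in none, and the call is too close in 9; the pairs counted for the class include this pair.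

In the case of one more pair from this class, take the difference as it stands in electronic energy and use that value in free energy: eight pairs out of ten stay within 1.2 kcal/mol; the lower member stays the lower in 136 of 145 pairs that can be ranked; single reaction energies are shifted no more than differences in this class: 0.5 kcal/mol against 0.6 kcal/mol in the median; the accuracy of the harmonic treatment is not what these counts test.

In this pair the difference changes by 0.4 kcal/mol, within the rule's 1.2 kcal/mol; the ranking is the same both times: the 1,3-dioxolan-2-yl member lies lower in electronic energy and in free energy.

How often such an estimate holds was counted on some computed cases of the class; for further cases it may hold less often.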